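`C[C:8]#[CH:6].FC(F)[S:5][OH:2]>>C/[CH:8]=[CH:6]/[S@@:5](C(F)F)=[O:2]`

`C[C:8]#[CH:6].C1CC1[S:5][OH:2]>>C/[CH:8]=[CH:6]/[S@:5](C1CC1)=[O:2]`

The pair shown is made of two reactions of a single class: each time, from left to right as drawn, a syn addition of a sulfenic acid to an alkyne over five centres, giving the vinyl sulfoxide.

Same in both: the left-hand side holds the one alkyne plus a sulfenic acid, and the right-hand side holds a single vinyl sulfoxide. The alkyne has a methyl group on C8 and a hydrogen on C6. The acid carries H2 on O2, and O2 sits on S5. The difluoromethyl member and the cyclopropyl member change the same bonds. The right-hand side has two bonds that the left-hand side lacks: C8-H2 forms, and C6-S5 forms. O2-H2 breaks, and O2 ends up as the sulfoxide oxygen on S5. C8-C6 is drawn triple on the left and double on the right. The one group changed is the substituent on S5: difluoromethyl in the difluoromethyl member, cyclopropyl in the cyclopropyl member. On both sides it is bonded through carbon directly to S5, so it sits on an atom whose bonds change.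

Neither kind of energy has structures of its own: structures and harmonic frequencies are those of B3LYP-D3(BJ)/def2-SVP; lower means more negative or less positive, and a lower member is named only where the two differ by more than 1.0 kcal/mol; one definition serves both members: right-hand side less left-hand side, taken between the separate, relaxed molecules of the two sides; the four reaction energies are computed at B3LYP-D3(BJ)/def2-SVP for the gas phase; the conditions behind a free energy are an ideal gas at 1 atm for each molecule, and 298.15 K; both reactions join two molecules into one; the entropy lost with the free motion of two molecules enters only the free energy, with a plus sign.

The difluoromethyl member's reaction energy in electronic energy amounts to -22.3 kcal/mol, the cyclopropyl member's to -26.3 kcal/mol: a difference of 4.0 kcal/mol, and the cyclopropyl member lies lower.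

For the reaction energy in free energy the calculation returns -8.4 kcal/mol for the difluoromethyl member and -11.9 kcal/mol for the cyclopropyl member; the two differ by 3.5 kcal/mol, with the cyclopropyl member the lower.

On paper, the cyclopropyl member's reaction forwards and the difluoromethyl member's backwards add up to an exchange, whose energy is the cyclopropyl member's reaction energy less the difluoromethyl member's.

On going from electronic energy to free energy the reaction energy of the difluoromethyl member shifts by +13.9 kcal/mol, the one of the cyclopropyl member by +14.4 kcal/mol; that takes the difference from -4.0 kcal/mol to -3.5 kcal/mol: a change of 0.5 kcal/mol.

In this class, where 279 pairs of 200 reactions are counted, a pair's difference changes by a median of 0.4 kcal/mol, against 14.5 kcal/mol for a reaction energy alone, both as sizes; in eight pairs out of ten the change is 0.7 kcal/mol or less; for the 191 pairs that can be ranked in electronic energy, the ranking in free energy is the same in 178, reversed in none and too close to call in 13; the pairs counted for the class include this pair.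

For one more pair from the class, no correction is applied: the difference in electronic energy is taken over in free energy, and eight times out of ten that misses by 0.7 kcal/mol or less; of the 191 ranked pairs the ranking survives in 178; single reaction energies are shifted at least twice as much, 14.5 kcal/mol against 0.4 kcal/mol in the median; the counts compare one setting with the other and give no verdict on the harmonic treatment.

For this pair the rule is off by 0.5 kcal/mol, a miss within the 0.7 kcal/mol that covers eight pairs in ten; the cyclopropyl member stays the lower member, in electronic energy and in free energy.

How often such an estimate holds was counted on some computed cases of the class; for further cases it may hold less often.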